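When people quote "the barrier" for this isocyanide and this tetrazine, which number do they mean?

Start with the drawing: `Clc1ccccc1[N+:7]#[C-:10].C[c:9]1[n:1][n:3][c:8](C)[n:2][n:4]1>>C[C@:9]12/[C:10](=[N:7]\c3ccccc3Cl)[C@:8](C)([N:3]=[N:1]1)[N:2]=[N:4]2`. In the tetrazine, C8 and C9 each carry a methyl group, and each has two ring nitrogens as neighbours: N2 and N3 on C8, N1 and N4 on C9. The isocyanide end, C10, is bonded to N7 alone, and N7 carries the benzene ring with its chlorine on the neighbouring ring position. Two bonds form, C10-C8 and C10-C9, so C10 ends up bridging the two methyl-bearing carbons. In the product, N3-N1 and N4-N2 are drawn as double bonds.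

As drawn, from left to right, this step is a [4+1] cycloaddition of an isocyanide to a 1,2,4,5-tetrazine.

Before any calculation, a forecaster looked at these structures. The forecaster reasoned that the lone pair on C10 would interact well with the electron-poor ring carbons. It thought the main costs would be the lost ring stabilisation and the bending of the isocyanide, and it expected the methyl groups to add some resistance. The forecaster judged that two new carbon-carbon bonds and the change from a triple bond to an imine should pay well. It expected the cage with its two azo groups and the lost ring delocalization to give some of that back.

To put a figure on it, what follows is electronic energy at ωB97M-V/def2-TZVP on geometries from B3LYP-D3(BJ)/def2-SVP in the gas phase wherever nothing else is named, with each barrier counted from the separated molecules. For this saddle point the calculation gives a 17.2 kcal/mol barrier in electronic energy above the separated molecules at ωB97M-V/def2-TZVP//B3LYP-D3(BJ)/def2-SVP in the gas phase. On the barrier, the blind forecast of 22.0 kcal/mol for the barrier in electronic energy above the separated molecules at ωB97M-V/def2-TZVP//B3LYP-D3(BJ)/def2-SVP in the gas phase lies 4.8 kcal/mol over the calculated value.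

That figure depends on where the count starts. The complex of the two partners is a starting point of its own, and from there the calculation has a 22.0 kcal/mol barrier in electronic energy above the complex of the two partners at ωB97M-V/def2-TZVP//B3LYP-D3(BJ)/def2-SVP in the gas phase. How far apart do the two zeros lie? Counted from the complex of the two partners the barrier in electronic energy at B3LYP-D3(BJ)/def2-SVP in the gas phase is 7.2 kcal/mol higher than counted from the separated molecules. The depth of the complex is no sharp number here: in a double-zeta basis close partners borrow each other's basis functions, and that lowers both the complex and the transition state by a few kcal/mol against the separated molecules.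

Now leave the structures alone and change only the method used for the energy. Keeping the structures of the saddle point and of the minima on both sides as B3LYP-D3(BJ)/def2-SVP gave them, the barrier in electronic energy above the separated molecules in the gas phase is 12.5 kcal/mol at B3LYP-D3(BJ)/def2-SVP, 17.6 kcal/mol at M06-2X/def2-TZVP, 15.3 kcal/mol at ωB97X-D/def2-SVP, 18.4 kcal/mol at ωB97X-D/def2-TZVP and 17.2 kcal/mol at ωB97M-V/def2-TZVP. Take the shifts one at a time: going from B3LYP-D3(BJ)/def2-SVP to M06-2X/def2-TZVP//B3LYP-D3(BJ)/def2-SVP, in electronic energy in the gas phase, raises the barrier, counted from the separated molecules, by 5.1 kcal/mol. In the same way, going from B3LYP-D3(BJ)/def2-SVP to ωB97X-D/def2-SVP//B3LYP-D3(BJ)/def2-SVP, in electronic energy in the gas phase, raises the barrier, counted from the separated molecules, by 2.8 kcal/mol. Last of the three, going from B3LYP-D3(BJ)/def2-SVP to ωB97X-D/def2-TZVP//B3LYP-D3(BJ)/def2-SVP, in electronic energy in the gas phase, raises the barrier, counted from the separated molecules, by 5.9 kcal/mol.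

Finally, where does the step lead? The step has a reaction energy of -6.1 kcal/mol in electronic energy between the minima at the two ends of the path at ωB97M-V/def2-TZVP//B3LYP-D3(BJ)/def2-SVP in the gas phase. It also has a reaction energy of -10.9 kcal/mol in electronic energy between the separate, relaxed molecules of the two sides at ωB97M-V/def2-TZVP//B3LYP-D3(BJ)/def2-SVP in the gas phase. The blind forecast of -27.0 kcal/mol for the reaction energy in electronic energy between the separate, relaxed molecules of the two sides at ωB97M-V/def2-TZVP//B3LYP-D3(BJ)/def2-SVP in the gas phase lies 16.1 kcal/mol under the calculated value.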